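The step in question is `c1ccc([C:9]#[N+:1][S-:6])cc1.CO/[CH:4]=[CH:3]/C>>CO[C@H:4]1[S:6][N:1]=[C:9](c2ccccc2)[C@@H:3]1C`. On the left, a phenyl ring sits on C9, C9 is joined to N1, and S6 stands at the end of the chain on N1. On the alkene, C4 bears a methoxy group and C3 bears a methyl group. Partner A is `[S-:6][N+:1]#[C:9]c1ccccc1`, which bears N1, S6 and C9, and partner B is `C/[CH:3]=[CH:4]/OC`, which bears C3 and C4. As drawn, from left to right, this step is a 1,3-dipolar cycloaddition of a nitrile sulfide to an alkene. The product is a ring of five atoms: S6, N1, C9, C3 and C4. Two bonds form, C9-C3 and S6-C4. C9-N1 is drawn triple on the left and double on the right, and C3-C4 is drawn double on the left and single on the right.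

Throughout, charges are IAO charges and bond orders are Wiberg bond orders in the IAO basis, at B3LYP-D3(BJ)/def2-SVP. Do the two new bonds arise in separate stages, with an intermediate between them, and which of them changes first? The path has a single stage, and along the path C9-C3 changes before S6-C4. The saddle point has a single imaginary frequency of 308i cm-1, and C9-C3 makes up 83% of the stretching of the two forming bonds in the imaginary mode.

What does the geometry look like there? The optimised structure has 2.23 Å for C9-C3 and 2.97 Å for S6-C4 at the transition state. At the other end of the path stand a C9-C3 distance of 1.53 Å at the product end of the path and an S6-C4 distance of 1.87 Å. How far has each new bond come? The bond order of S6-C4 at the transition state, 0.18, is smaller than that of C9-C3, 0.29. C9-C3 has made 30% of its change in bond order at the transition state, and S6-C4 has made 18% of its change in bond order. The two multiple bonds of the partners appear as C9-N1 with a bond order of 2.12 and C3-C4 with a bond order of 1.55. On average the two forming bonds stand at 24% of their change in bond order; the saddle point is early.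

Which partner gives electrons? Partner B has given up 0.10 e of charge at the transition state, and partner A has taken up 0.10 e of charge at the transition state. Among the frontier orbitals, the gap from the HOMO of partner B to the LUMO of partner A at B3LYP-D3(BJ)/def2-SVP, 3.9 eV, is smaller than the gap from the HOMO of partner A to the LUMO of partner B at B3LYP-D3(BJ)/def2-SVP, 6.6 eV.

For the energies, unless something else is named, barriers are counted from the complex of the two partners and given in free energy (low modes after Grimme, 1 M), in the gas phase, at ωB97M-V/def2-TZVP//B3LYP-D3(BJ)/def2-SVP. How high is the barrier? The calculation gives a barrier that comes to 17.7 kcal/mol in free energy (low modes after Grimme, 1 M) above the complex of the two partners at ωB97M-V/def2-TZVP//B3LYP-D3(BJ)/def2-SVP in the gas phase. What does it cost, in electronic energy, to bend each partner into shape? The electronic distortion energy of partner A at B3LYP-D3(BJ)/def2-SVP in the gas phase, 14.6 kcal/mol, is larger than that of partner B, 7.4 kcal/mol. Against this distortion stands an electronic interaction energy of -17.7 kcal/mol between the two distorted partners at the transition state at B3LYP-D3(BJ)/def2-SVP in the gas phase. And where does the step end? The computed path closes with a reaction energy that comes to -39.0 kcal/mol in free energy (low modes after Grimme, 1 M) between the minima at the two ends of the path at ωB97M-V/def2-TZVP//B3LYP-D3(BJ)/def2-SVP in the gas phase.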